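In `CS[C:9](=[S:1])[O:4][c:7]1cccc(-c2cccc(C#N)c2)c1>>CS[C:9]([S:1][c:7]1cccc(-c2cccc(C#N)c2)c1)=[O:4]`, where between reactant and product does the transition state lie, and how high does it stand?

The step drawn here, read from left to right, is a 1,3 shift of an aryl group from oxygen to sulfur in O-aryl thiono compounds.

The drawing fixes the bonds that must change. On the left, the aromatic ring carbon C7 is joined to O4, and O4 is joined to the thiocarbonyl carbon C9. On the right, C7 is joined to S1, and C9 now bears a carbonyl group. C7-S1 forms and C7-O4 breaks. In the drawn structures, O4-C9 rises to a double bond and C9-S1 drops to a single bond. C9 also carries a second sulfur atom with a methyl group on it, and this atom stays in place. The ring that holds C7 bears a second aryl ring meta to C7, and that second ring has a cyano group meta to the link between the rings.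

What lengths do the two bonds at C7 take at the saddle point? The optimised structure has C7-S1 at 2.31 Å and C7-O4 at 1.86 Å at the transition state. For scale, the calculation has C7-O4 measuring 1.39 Å at the reactant end of the path and C7-S1 measuring 1.78 Å at the product end of the path.

How far has each bond changed? The charges are IAO charges and the bond orders are of Wiberg's kind, in the IAO basis, at B3LYP-D3(BJ)/def2-SVP. The saddle point carries C7-S1 with a bond order of 0.52 at the transition state and C7-O4 with a bond order of 0.43. The two bonds at C9 stand at O4-C9 with a bond order of 1.42 and C9-S1 with a bond order of 1.32. Measured against the two ends of the path, C7-S1 has covered 51% of the way to its product bond order, and C7-O4 has covered 55% of the way to its product bond order. C7-O4 and C7-S1 are about equally far along at the transition state, with a synchronicity of 0.97 at the transition state. This is a central transition state, and the path runs in one stage.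

What happens to the charge on the two heteroatoms that C7 exchanges? For the atom that departs from C7, the calculation has a charge of -0.29 e on O4 at the reactant end of the path and a charge of -0.37 e on O4 at the transition state. For the atom that arrives, it has a charge of -0.15 e on S1 at the reactant end of the path and a charge of -0.04 e on S1 at the transition state.

That leaves the height of the saddle point. Unless something else is named, barriers are counted from the minimum at the reactant end of the path and given in free energy (harmonic, 1 M), in the gas phase, at ωB97M-V/def2-TZVP//B3LYP-D3(BJ)/def2-SVP. With the saddle point and the minima on both sides kept as optimised at B3LYP-D3(BJ)/def2-SVP, the barrier in free energy (harmonic, 1 M) above the minimum at the reactant end of the path in the gas phase comes to 39.5 kcal/mol at B3LYP-D3(BJ)/def2-SVP, 37.2 kcal/mol at B3LYP-D3(BJ)/def2-TZVP, 43.3 kcal/mol at M06-2X/def2-TZVP, 40.3 kcal/mol at PBE0-D3(BJ)/def2-SVP and 40.8 kcal/mol at ωB97M-V/def2-TZVP.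

Does a continuum medium alter the picture for this step? For the polar medium, at B3LYP-D3(BJ)/def2-SVP, in electronic energy, the SMD (solvation model based on density) continuum model of acetonitrile in place of the gas phase moves the barrier, counted from the reactant at its lowest located minimum, by 0.7 kcal/mol: the two values count as about the same. For the nonpolar one, at B3LYP-D3(BJ)/def2-SVP, in electronic energy, the SMD (solvation model based on density) continuum model of toluene in place of the gas phase moves the barrier, counted from the reactant at its lowest located minimum, by 0.4 kcal/mol: the two values count as about the same.

Where does the step end? The calculation places the product at a reaction energy of -15.4 kcal/mol at ωB97M-V/def2-TZVP//B3LYP-D3(BJ)/def2-SVP in the gas phase, in free energy (harmonic, 1 M), between the minima at the two ends of the path.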